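Seeing the two structures, the forecaster thought of a hydroxyl group handed over within one molecule, from one carbon to another with a nitrogen between them. For my own reference, the labelled step is `C[C:9](C)=[N:6][CH:8](N)[OH:4]>>C[C:9](C)(/[N:6]=[CH:8]/N)[OH:4]`. Reading it off the drawing: in the reactant `C[C:9](C)=[N:6][CH:8](N)[OH:4]` the oxygen O4 is bonded to C8, which also carries an amino group and a hydrogen. C9 bears two methyl groups and is doubly bonded to N6. In the product `C[C:9](C)([OH:4])/[N:6]=[CH:8]/N` O4 is bonded to C9. So C9-O4 forms and C8-O4 breaks. C9-N6 drops to a single bond, and C8-N6 rises to a double bond. The four reacting atoms O4, C8, N6 and C9 make a ring of four at the saddle point.

Now the forecast. The forecaster reasoned that the amino group on the carbon giving up the hydroxyl would lend its lone pair and ease that loss. It reasoned that the same amino group would conjugate with the new double bond in the product, so the product should be the more stable side. The forecaster thought that the two methyl groups would make the new bond to oxygen somewhat less welcome. It pictured the oxygen bridging both carbons in a tight four-membered arrangement and expected poor bonding at the migrating oxygen to cost energy. The forecaster argued that lone-pair help and the gain in conjugation should keep the barrier under the hardest cases of this type. Since it expected a more stable product, the forecaster concluded that the transition state would be early. The breaking bond should then be only moderately stretched, and the forming bond should still be long.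

On to the calculation, geometry before energy. The saddle point shows lengths of 2.22 Å for C9-O4 and 2.16 Å for C8-O4 at the transition state. A note on terms: by bond order is meant the Wiberg bond order in the IAO basis, by charge the IAO charge, at B3LYP-D3(BJ)/def2-SVP on the data set's geometries. The oxygen is held by a C9-O4 bond order of 0.30 at the transition state and a C8-O4 bond order of 0.32. On how much of its change each has made: C9-O4 has made 31% of its change in bond order, and C8-O4 has made 68% of its change in bond order. For the pair as a whole, on average the two forming and breaking bonds stand at 49% of their change in bond order. The two bonds to nitrogen come with a C9-N6 bond order of 1.47 and a C8-N6 bond order of 1.28. The calculation also gives O4 with a charge of -0.78 e.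

For the energies, the convention: energies are given in electronic energy at B3LYP-D3/TZVP in the gas phase, unless something else is named, and a barrier is counted from the reactant as the data set optimised it on its own. The energies are the RGD1 data set's own, at B3LYP-D3/TZVP; the set assigned the saddle point to this reaction with a trained classifier and reports no path followed from it at a DFT level; bond orders and charges are ours, at B3LYP-D3(BJ)/def2-SVP on the data set's geometries. The calculation gives a barrier of 45.7 kcal/mol in electronic energy at B3LYP-D3/TZVP in the gas phase (above the reactant as the data set optimised it on its own). Between the two sides it gives a reaction energy of -6.9 kcal/mol in electronic energy at B3LYP-D3/TZVP in the gas phase (between the molecules of the two sides, each as the data set optimised it on its own). For the way back it gives a reverse barrier of 52.6 kcal/mol in electronic energy at B3LYP-D3/TZVP in the gas phase (above the product as the data set optimised it on its own).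

The verdicts, item by item. On the height: the blind forecast of 36.0 kcal/mol for the barrier in electronic energy at B3LYP-D3/TZVP in the gas phase (above the reactant as the data set optimised it on its own) came out 9.7 kcal/mol too low. On where the saddle point stands between the two sides: the blind forecast that the transition state would be early does not hold: the transition state is central. On the forming bond: the blind forecast of 2.05 Å for C9-O4 at the transition state came out 0.17 Å too short. On the breaking bond: the forecast of 1.95 Å for C8-O4 came out 0.21 Å too short.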